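Two benzene rings sit next to the reacting atoms in `O=[N+]([O-])c1cccc([C:4]#[N+:2][N-:8][C:3](c2ccccc2)=[O:5])c1>>O=[N+]([O-])c1cccc(-[c:4]2[o:5][c:3](-c3ccccc3)[n:8][n:2]2)c1`: a phenyl ring carrying a nitro group meta to its link with C4, and a plain phenyl ring on C3. As drawn, from left to right, this step is a ring closure of an N-acyl nitrile imine to a 1,3,4-oxadiazole.

On the left the molecule is an open chain, and a chemist can follow it from one end to the other. C4 is the end carbon, with its benzene ring on one side and a triple bond to N2 on the other. N2 carries a formal plus charge and is joined to N8, which carries a formal minus charge. N8 is bonded to C3, the carbonyl carbon, and O5 is the carbonyl oxygen, double-bonded to C3. C4 and O5 are the two atoms that have to meet.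

On the right the molecule is a five-membered ring, the oxadiazole, built from C4, O5, C3, N8 and N2. The new bond is C4-O5, and it closes the ring. No bond breaks outright. O5 now bridges C4 and C3. As the ring is drawn, C3-O5 drops to a single bond and N8-C3 rises to a double bond. C4-N2 is a triple bond in the open chain and a double bond in the ring. The formal charges on N2 and N8 are gone, and the charges left in the product are those of the nitro group.

The comparison is of electronic energies in the gas phase; the two levels differ in how the energy is computed, not in the structures: the geometries are those of B3LYP-D3(BJ)/def2-SVP; each reaction energy is taken between the reactant and the product, each at its lowest located minimum. This step's reaction energy reads -32.8 kcal/mol at B3LYP/def2-SVP and -33.8 kcal/mol at B3LYP-D3(BJ)/def2-SVP: a shift of -1.0 kcal/mol. Over 134 counted steps of this class, the shift has a median of -0.9 kcal/mol, eight of ten from -1.0 kcal/mol to -0.5 kcal/mol; this step is among those counted and lies at the lower end of that span. For a further step in this class, the class's rule gives that step's reaction energy at B3LYP-D3(BJ)/def2-SVP as the one at B3LYP/def2-SVP less 0.9 kcal/mol, usually to within 0.4 kcal/mol, that span's farthest reach from its median; that margin is on the change of level alone. Applied to this step, the rule turns -32.8 kcal/mol into -33.7 kcal/mol (less 0.9 kcal/mol), where B3LYP-D3(BJ)/def2-SVP gives -33.8 kcal/mol; the difference, 0.1 kcal/mol, is inside the margin.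

How often such an estimate holds was counted on some computed cases of the class; for further cases it may hold less often.

With the geometries unchanged, a better level, ωB97M-V/def2-TZVP, gives this step a reaction energy of -42.9 kcal/mol.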